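`CC(=O)/[CH:2]=[CH:6]/[CH:9]=[CH:5]/C.C[N:8]=[O:7]`

All right, let us look at the board before we reach for anything else. C2 carries an acetyl group, and C5, at the other end of the diene, carries a methyl group. Between them, C6 and C9 carry only hydrogen. On the partner, N8 carries a methyl group and O7 is bonded to N8 alone.

We write the step out: `CC(=O)/[CH:2]=[CH:6]/[CH:9]=[CH:5]/C.C[N:8]=[O:7]>>CC(=O)[C@H:2]1[CH:6]=[CH:9][C@@H:5](C)[O:7][N:8]1C`.

As drawn, from left to right, this step is a hetero-Diels-Alder reaction of a diene with a heterodienophile.

We can read the changes off the two sides. Two bonds form, C2-N8 and C5-O7. C6-C9 rises to a double bond, while C2-C6 and C9-C5 each drop to a single bond. N8-O7 drops to a single bond too. The product ring holds six atoms: C2, C6, C9, C5, O7 and N8.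

How high is the climb, judging from the drawing alone? The forecaster reasoned that the acetyl group on C2 lowers the electron density of the diene and that the nitroso bond is itself electron-poor. It reasoned that this would weaken the donor-acceptor match, and it expected a barrier above that of a plain diene. It judged that the weak nitrogen-oxygen pi bond would break easily, which should keep the barrier in check.

And where does the step lead? The forecaster reasoned that exchanging two pi bonds for a carbon-nitrogen and a carbon-oxygen single bond would pay strongly. It expected the lost conjugation of the carbonyl group with the diene to take back part of that gain, and it expected a clearly downhill step.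

Now to the energies: barriers are counted from the separated molecules; unless something else is named they are given in electronic energy, in the gas phase, at ωB97M-V/def2-TZVP//B3LYP-D3(BJ)/def2-SVP. The calculation arrives at a barrier in electronic energy above the separated molecules at ωB97M-V/def2-TZVP//B3LYP-D3(BJ)/def2-SVP in the gas phase that comes to 13.1 kcal/mol. As for the height itself, the blind forecast of 16.0 kcal/mol for the barrier in electronic energy above the separated molecules at ωB97M-V/def2-TZVP//B3LYP-D3(BJ)/def2-SVP in the gas phase came out 2.9 kcal/mol too high.

Now the other levels. Keeping the structures of the saddle point and of the minima on both sides as B3LYP-D3(BJ)/def2-SVP gave them, the barrier in electronic energy above the separated molecules in the gas phase is 3.8 kcal/mol at B3LYP-D3(BJ)/def2-SVP, 6.6 kcal/mol at PBE0-D3(BJ)/def2-TZVP, 8.5 kcal/mol at ωB97X-D/def2-SVP and 13.1 kcal/mol at ωB97M-V/def2-TZVP. We can take the steps one at a time. Set against B3LYP-D3(BJ)/def2-SVP, PBE0-D3(BJ)/def2-TZVP//B3LYP-D3(BJ)/def2-SVP raises the barrier, counted from the separated molecules, by 2.8 kcal/mol, both in electronic energy in the gas phase. Next in the row, set against B3LYP-D3(BJ)/def2-SVP, ωB97X-D/def2-SVP//B3LYP-D3(BJ)/def2-SVP raises the barrier, counted from the separated molecules, by 4.7 kcal/mol, both in electronic energy in the gas phase.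

That leaves the end of the path. The path closes with a reaction energy of -23.8 kcal/mol in electronic energy between the minima at the two ends of the path at ωB97M-V/def2-TZVP//B3LYP-D3(BJ)/def2-SVP in the gas phase. The calculation also has a reaction energy of -20.6 kcal/mol in electronic energy between the minima at the two ends of the path at B3LYP-D3(BJ)/def2-SVP in the gas phase. We add a reaction energy of -31.2 kcal/mol in electronic energy between the separate, relaxed molecules of the two sides at ωB97M-V/def2-TZVP//B3LYP-D3(BJ)/def2-SVP in the gas phase. The blind forecast of -27.0 kcal/mol for the reaction energy in electronic energy between the separate, relaxed molecules of the two sides at ωB97M-V/def2-TZVP//B3LYP-D3(BJ)/def2-SVP in the gas phase came out 4.2 kcal/mol too high.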